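`C[C:9]#[CH:4].C1CCC([S:1][OH:5])C1>>C/[CH:9]=[CH:4]/[S@:1](C1CCCC1)=[O:5]`

`C[C:9]#[CH:4].COc1ccc([S:1][OH:5])cc1>>COc1ccc([S@@:1](/[CH:4]=[CH:9]/C)=[O:5])cc1`

Taken from left to right as drawn, the one reaction is a syn addition of a sulfenic acid to an alkyne over five centres, giving the vinyl sulfoxide and so is the other.

The single change between the two structures is the group on S1: a cyclopentyl ring in the cyclopentyl member, a 4-methoxyphenyl ring in the 4-methoxyphenyl member. Each left-hand side holds two molecules. One is propyne, with a triple bond between C4, which carries a hydrogen, and C9, which carries the methyl group. The other is the member's sulfenic acid, in which S1 holds the changed group and O5, and O5 holds H5. Each right-hand side holds one molecule, the vinyl sulfoxide. The right-hand side has two bonds that the left-hand side lacks: C9-H5 forms and C4-S1 forms. O5-H5 breaks. C9-C4, triple on the left, is drawn double on the right, and the link between sulfur and oxygen, single on the left, is also drawn double on the right. The changed group is bonded directly to S1 on both sides, so it sits on an atom whose bonds change. In the 4-methoxyphenyl member, the ring carbon opposite the one on sulfur bears the methoxy group, further off from the atoms whose bonds change.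

The same structures, optimised at B3LYP-D3(BJ)/def2-SVP, are used for both kinds of energy, and the harmonic frequencies come from that level; the four reaction energies are computed at B3LYP-D3(BJ)/def2-SVP for the gas phase; right-hand side less left-hand side, taken between the separate, relaxed molecules of the two sides: that is either member's reaction energy; a difference of 1.0 kcal/mol or less is too close to call; above that, the lower reaction energy is the more negative or less positive one; in the free energies the temperature is 298.15 K and each molecule is an ideal gas at 1 atm; a product that is one molecule has less free motion than the two reactants had, and only the free energy counts that loss of entropy.

The cyclopentyl member's reaction energy in electronic energy amounts to -27.7 kcal/mol, the 4-methoxyphenyl member's to -24.3 kcal/mol; the two differ by 3.4 kcal/mol, with the cyclopentyl member the lower.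

Taken in free energy, the reaction energy is -13.2 kcal/mol in the cyclopentyl member's case and -10.0 kcal/mol in the 4-methoxyphenyl member's, so that the cyclopentyl member lies 3.2 kcal/mol lower.

Run the 4-methoxyphenyl member's reaction forwards and the cyclopentyl member's backwards, on paper: the energy of that exchange is the 4-methoxyphenyl member's reaction energy less the cyclopentyl member's.

As the kind of energy changes, the cyclopentyl member's reaction energy shifts by +14.5 kcal/mol, the 4-methoxyphenyl member's by +14.3 kcal/mol; that takes the difference from +3.4 kcal/mol to +3.2 kcal/mol: a change of 0.2 kcal/mol.

For 217 pairs from 172 reactions of the class, the median sizes are 14.9 kcal/mol for the shift of a reaction energy and 0.4 kcal/mol for the change of a difference; in eight pairs out of ten the change stays at 0.8 kcal/mol or less; a lower member can be named in electronic energy in 144 pairs: in free energy the same member is lower in 135, the other in none, and the call is too close in 9; this pair was itself counted.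

In the case of one more pair from this class, the difference in free energy can be put equal to the one in electronic energy, a rule that is off by 0.8 kcal/mol or less eight times out of ten; the lower member stays the lower in 135 of 144 pairs that can be ranked; single reaction energies are shifted at least twice as much, 14.9 kcal/mol against 0.4 kcal/mol in the median; whether the harmonic treatment is right in itself, these counts do not say.

This pair's own difference changes by 0.2 kcal/mol between the two settings, within the rule's 0.8 kcal/mol; the ranking is the same both times: the cyclopentyl member lies lower in electronic energy and in free energy.

How often such an estimate holds was counted on some computed cases of the class; for further cases it may hold less often.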